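`C[C:7](=[O:5])[O:6][C@H:9](C=O)[CH2:2]c1ccco1`

On C9 of the reactant `C[C:7](=[O:5])[O:6][C@H:9](C=O)[CH2:2]c1ccco1` sit the ester oxygen O6 and an aldehyde group, and on the neighbouring C2 sit a furan ring and the hydrogen H2. The ester carbon C7 carries the carbonyl oxygen O5. The reaction as drawn is `C[C:7](=[O:5])[O:6][C@H:9](C=O)[CH2:2]c1ccco1>>C[C:7]([OH:5])=[O:6].O=C/[CH:9]=[CH:2]/c1ccco1`. Reading the two sides against each other, H2-O5 forms, H2-C2 and C9-O6 break, C2-C9 rises to a double bond, O6-C7 rises to a double bond and C7-O5 drops to a single bond. At the transition state the reacting atoms form a ring of six atoms.

The step drawn here, read from left to right, is an ester pyrolysis (syn elimination of an acid from a carboxylic or carbonic ester).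

The forecaster reasoned that the bonds being broken were strong and that the cyclic transition state was fairly ordered. The forecaster reasoned that the furan ring and the aldehyde group would each end up conjugated with the new double bond. It expected this conjugation to pull the barrier down. The forecaster reasoned that H2-C2 and C9-O6 were traded for H2-O5 and a carbon-carbon pi bond. It expected the extended conjugation to tip the balance toward an exothermic step.

Unless something else is named, barriers are counted from the reactant at its lowest located minimum and given in electronic energy, in the gas phase, at ωB97M-V/def2-TZVP//B3LYP-D3(BJ)/def2-SVP. The calculation gives a 51.2 kcal/mol barrier above the reactant at its lowest located minimum, in electronic energy at ωB97M-V/def2-TZVP//B3LYP-D3(BJ)/def2-SVP in the gas phase. On the height of the saddle point, the blind forecast of 42.0 kcal/mol for the barrier in electronic energy above the reactant at its lowest located minimum at ωB97M-V/def2-TZVP//B3LYP-D3(BJ)/def2-SVP in the gas phase proved 9.2 kcal/mol too low.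

Other kinds of energy can be quoted for this same saddle point. The zero-point correction comes first, with a 47.1 kcal/mol barrier above the reactant at its lowest located minimum, in electronic energy with zero-point energy at ωB97M-V/def2-TZVP//B3LYP-D3(BJ)/def2-SVP in the gas phase. Enthalpy comes next, and here the step shows a 47.0 kcal/mol barrier above the reactant at its lowest located minimum, in enthalpy at ωB97M-V/def2-TZVP//B3LYP-D3(BJ)/def2-SVP in the gas phase. The free energy appears as a 46.7 kcal/mol barrier above the reactant at its lowest located minimum, in free energy (harmonic, 1 atm) at ωB97M-V/def2-TZVP//B3LYP-D3(BJ)/def2-SVP in the gas phase. A separate treatment of the low modes yields a 47.0 kcal/mol barrier above the reactant at its lowest located minimum, in free energy (low modes after Grimme, 1 atm) at ωB97M-V/def2-TZVP//B3LYP-D3(BJ)/def2-SVP in the gas phase. The standard state of a free energy names the reference pressure or concentration of every species, and for dissolved species that reference is a fixed concentration of solute. On that footing the harmonic treatment stands at a 46.7 kcal/mol barrier above the reactant at its lowest located minimum, in free energy (harmonic, 1 M) at ωB97M-V/def2-TZVP//B3LYP-D3(BJ)/def2-SVP in the gas phase. The low-mode treatment on the same footing stands at a 47.0 kcal/mol barrier above the reactant at its lowest located minimum, in free energy (low modes after Grimme, 1 M) at ωB97M-V/def2-TZVP//B3LYP-D3(BJ)/def2-SVP in the gas phase.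

The zero of the count can also be moved. The minimum at the reactant end of the path is a starting point of its own, and in electronic energy the climb from it is a 50.3 kcal/mol barrier above the minimum at the reactant end of the path, in electronic energy at ωB97M-V/def2-TZVP//B3LYP-D3(BJ)/def2-SVP in the gas phase.

The path ends with a reaction energy that comes to 2.9 kcal/mol between the minima at the two ends of the path, in electronic energy at ωB97M-V/def2-TZVP//B3LYP-D3(BJ)/def2-SVP in the gas phase. The geometry method shows a reaction energy that comes to -2.9 kcal/mol between the minima at the two ends of the path, in electronic energy at B3LYP-D3(BJ)/def2-SVP in the gas phase. The separated products stand at a reaction energy that comes to 9.8 kcal/mol between the separate, relaxed molecules of the two sides, in electronic energy at ωB97M-V/def2-TZVP//B3LYP-D3(BJ)/def2-SVP in the gas phase. The blind forecast of -6.0 kcal/mol for the reaction energy in electronic energy between the separate, relaxed molecules of the two sides at ωB97M-V/def2-TZVP//B3LYP-D3(BJ)/def2-SVP in the gas phase proved 15.8 kcal/mol too low.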